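The bonds of this step change in a ring of six reacting atoms at the saddle point: `FC(F)(F)[C:8]([CH:1]=[CH2:4])=[O:9].CCO[CH:6]=[CH2:7]>>CCO[C@H:6]1[O:9][C:8](C(F)(F)F)=[CH:1][CH2:4][CH2:7]1`. As drawn, from left to right, this step is a hetero-Diels-Alder reaction of a heterodiene with an alkene. The heterodiene is `[CH2:4]=[CH:1][C:8](=[O:9])C(F)(F)F`, a ketone. Its carbonyl carbon C8 is double-bonded to O9 and carries the trifluoromethyl group and C1, and C1 is joined by a double bond to the methylene end C4. The alkene is `[CH2:7]=[CH:6]OCC`. There C6 bears the ethoxy group and one hydrogen and is double-bonded to C7, the other methylene end. Two bonds form: C4-C7 joins the two methylene ends, and O9-C6 joins the carbonyl oxygen to the carbon with the ethoxy group. C8-O9 drops to a single bond, C4-C1 drops to a single bond, and C7-C6 drops to a single bond, while C1-C8 rises to a double bond. The saddle point is endo, with ethoxy as the reference group. New in the product is a six-membered ring holding O9, in which C6 bears the ethoxy group, its hydrogen and O9, and C8 bears the trifluoromethyl group. In this class two molecules meet at the saddle point; level, geometries and harmonic frequencies: B3LYP-D3(BJ)/def2-SVP; ideal gases, 298.15 K, 1 atm each; barriers count from the separated molecules. The Gibbs free energy of activation is the electronic barrier plus the changes in zero-point energy and thermal enthalpy, plus the entropy term, which is minus the temperature times the change in entropy. +14.5 kcal/mol: that is the correction of this step, whose barrier is 3.9 kcal/mol in electronic energy and 18.4 kcal/mol in free energy. The entropy term alone comes to +13.5 kcal/mol: at the saddle point two molecules move as one unit, and free motion has turned into vibration. 153 steps counted for the class: a median correction of +14.6 kcal/mol, four in five between +13.8 kcal/mol and +15.5 kcal/mol; this step's correction lies inside that range. For a further step of the class: its electronic barrier plus 14.6 kcal/mol, margin 0.9 kcal/mol: enough in at least four of five counted steps. For this step the sum is 18.5 kcal/mol, the computed barrier 18.4 kcal/mol: a gap of 0.1 kcal/mol, inside the margin. This step's electronic barrier is better taken from ωB97M-V/def2-TZVP, which on the same geometries gives 11.3 kcal/mol.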